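`[CH3:7][OH:5].COC[C:6](CC(C)C)=[O:3]>>[CH2:7]=[O:5].COC[C@H:6](CC(C)C)[OH:3]`

`[CH3:7][OH:5].COC[C:6](C1CCCC1)=[O:3]>>[CH2:7]=[O:5].COC[C@@H:6](C1CCCC1)[OH:3]`

Read from left to right, both reactions drawn here are of one class: each is an uncatalysed transfer of two hydrogens from an alcohol to a carbonyl group.

The one change between the two drawings is the group on C6: the isobutyl member carries an isobutyl group there, and the cyclopentyl member a cyclopentyl group. The isobutyl group is joined through a methylene carbon and branches at the next carbon along. The cyclopentyl group is a ring of five carbons, joined through one ring carbon. Either group stands directly on C6, the carbonyl carbon of the ketone, which is an atom that takes on a new bond. The other group on C6 is a methoxymethyl group, the same in both members. The alcohol partner in both members is methanol, with C7 as its carbon, O5 as its oxygen, H5 on O5 and H7 on C7. In both members, two bonds form and two break. H7-C6 forms and H7-C7 breaks, so H7 passes from the methanol carbon to the ketone carbon. H5-O3 forms and O5-H5 breaks, so H5 passes from the methanol oxygen to the ketone oxygen. C7-O5 rises to a double bond, and C6-O3 drops to a single bond. The products are formaldehyde and a secondary alcohol, with the changed group still on C6 beside the methoxymethyl group, H7 and the hydroxyl oxygen O3.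

A gap is called only where it is larger than 1.0 kcal/mol; each structure is the one optimised in the gas phase, with the solvent model added by a single-point calculation; the two barriers have the same kind of zero: the separated molecules; the numbers compared are electronic energies at B3LYP-D3(BJ)/def2-SVP.

In the gas phase, the isobutyl member has a barrier of 22.3 kcal/mol and the cyclopentyl member one of 20.7 kcal/mol; the gap is 1.6 kcal/mol, and the lower barrier is the cyclopentyl member's.

The isobutyl member's barrier stands at 24.8 kcal/mol and the cyclopentyl member's at 23.2 kcal/mol in a conductor-like polarizable continuum model of acetonitrile: the cyclopentyl member has the lower barrier, by 1.6 kcal/mol.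

Between the gas phase and the conductor-like model of acetonitrile the two barriers move by +2.5 kcal/mol (the isobutyl member) and +2.5 kcal/mol (the cyclopentyl member); the gap, the cyclopentyl member's barrier less the isobutyl member's, stays at -1.6 kcal/mol: unchanged to the tenth.

Taking the counted pairs of the class together, 251 pairs of 227 reactions, by size, the median move is 2.4 kcal/mol for a barrier and 0.4 kcal/mol for a gap, and eight gaps of ten move by 0.9 kcal/mol or less; of the 135 pairs whose gap is called in the gas phase, the order in the conductor-like model of acetonitrile is the same in 110, the reverse in none and too close to call in 25; this pair is among those counted.

Turning to a further pair of the class, the estimate of the gap in the conductor-like model of acetonitrile is the gap in the gas phase, to within 0.9 kcal/mol in eight cases of ten; a barrier by itself moves by 2.4 kcal/mol in the median, at least twice as far as a gap (0.4 kcal/mol); these numbers are on the change of medium alone, not on how true the continuum model is.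

Worked on this pair: a move of 0.0 kcal/mol, within the allowance of 0.9 kcal/mol; the pair's order holds: the cyclopentyl member has the lower barrier in the gas phase and in the conductor-like model of acetonitrile.

How often such an estimate holds was counted on some computed cases of the class; for further cases it may hold less often.

B3LYP-D3(BJ)/def2-SVP puts the gas-phase barriers too low: on the same geometries ωB97M-V/def2-TZVP gives 31.3 kcal/mol for the isobutyl member and 30.0 kcal/mol for the cyclopentyl member.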